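What does it take to open this ring and lose a carbon monoxide: `C[C:4]1=[C:9](c2ccoc2)[O:6][C:7](=[O:1])[C:5]1=[O:2]>>C[C:4]([C:9](c1ccoc1)=[O:6])=[C:5]=[O:2].[C-:7]#[O+:1]`?

Let us start with what the drawing itself tells us, and take it slowly. The reactant is a five-membered ring with one oxygen in it. Read the ring around once: C4, C9, O6, C7, C5, and back to C4. C4 carries a methyl group and is double-bonded to C9. C9 carries a furan ring, attached through one of its carbons, and it is also joined to the ring oxygen O6. O6 links on to C7, a carbonyl carbon with its oxygen O1. Next to C7 sits C5, a second carbonyl carbon with its oxygen O2, and C5 closes the ring back to C4. So the two carbonyl groups stand side by side, and C7 has O6 on one hand and C5 on the other.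

As drawn, from left to right, this step is a loss of carbon monoxide from a furan-2,3-dione to an alpha-oxoketene.

Now compare the two sides of the arrow. The atoms that leave are C7 and O1, and nothing else. The methyl group, the furan ring and O2 all stay where they were, in the open chain `C[C:4](=[C:5]=[O:2])[C:9](=[O:6])c1ccoc1`. Two bonds must break, O6-C7 and C7-C5, and these are the two ring bonds of C7. C4-C9 drops to a single bond. O6-C9 rises to a double bond, which makes O6 a ketone oxygen on C9. C5-C4 rises to a double bond as well, and C5 as drawn on the right has double bonds to both C4 and O2. C7-O1 is drawn double on the left and triple on the right.

The drawing stops there, and three things stay open. How high is the barrier? Where along the path does the transition state lie? And do the two breaking bonds change together or one after the other?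

For the numbers that come, unless something else is named, an energy here is an electronic energy at B3LYP-D3(BJ)/def2-SVP in the gas phase, and a barrier is counted from the minimum at the reactant end of the path. Likewise, charges are IAO charges and bond orders are Wiberg bond orders in the IAO basis.

Keep your eye on C7 and its two ring bonds. At 3% of the stretch of the path in which the bonds change the electronic energy at B3LYP-D3(BJ)/def2-SVP in the gas phase is 7.4 kcal/mol above the minimum at the reactant end of the path, with O6-C7 at 1.48 Å (bond order 0.88), C7-C5 at 1.64 Å (0.83).

Now turn to the top of the climb. The transition state lies at 56% of the stretch of the path in which the bonds change. Judged by how far the bond changes have come, the transition state is late. The climb to that saddle point comes out as a 35.9 kcal/mol barrier in electronic energy above the minimum at the reactant end of the path at B3LYP-D3(BJ)/def2-SVP in the gas phase, with a 33.8 kcal/mol barrier in electronic energy above the minimum at the reactant end of the path at ωB97M-V/def2-TZVP//B3LYP-D3(BJ)/def2-SVP in the gas phase next to it.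

That leaves the question of the two ring bonds of C7. O6-C7 is half changed at 27% of the stretch of the path in which the bonds change, and C7-C5 is half changed at 42% of that stretch. As for the profile as a whole, the path has a single stage.

Now look once more at the distances from C7 to O6 and to C5. At 98% of the stretch of the path in which the bonds change the electronic energy at B3LYP-D3(BJ)/def2-SVP in the gas phase is 32.1 kcal/mol above the minimum at the reactant end of the path, with O6-C7 at 2.46 Å (bond order 0.08), C7-C5 at 2.70 Å (0.05).

The point at 98% of that stretch is not the path's end: its energy stands 6.4 kcal/mol above the minimum at the product end of the path. The step carries a 25.7 kcal/mol reaction energy in electronic energy between the minima at the two ends of the path at B3LYP-D3(BJ)/def2-SVP in the gas phase. This step's reaction energy is better taken from ωB97M-V/def2-TZVP, which on the same geometries gives +18.2 kcal/mol.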